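This case is best approached from the reaction as drawn: `COC(=O)[N:7]=[N+:9]=[N-:2].CS(=O)(=O)/[CH:4]=[CH:6]/C>>COC(=O)[N:7]1[N:9]=[N:2][C@@H:4](S(C)(=O)=O)[C@@H:6]1C`. Each partner brings two reacting atoms, and each of those atoms has its own surroundings. In the azide, N7 carries a methoxycarbonyl group, so a carbonyl carbon sits directly on one of the nitrogens that bonds to carbon. N9 is the central nitrogen and bears the formal positive charge. N2 is the terminal nitrogen, bears the formal negative charge and has no substituent. In the alkene, C4 carries a methylsulfonyl group and C6 a methyl group, and each of the two carbons also has one hydrogen. The two ends of the alkene therefore differ, and so do the two ends of the azide. As drawn, the substituted nitrogen N7 meets the methyl-bearing C6, and the unsubstituted N2 meets the sulfonyl-bearing C4.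

As drawn, from left to right, this step is a 1,3-dipolar cycloaddition of an azide to an alkene.

Two bonds form, N7-C6 and N2-C4. The product `COC(=O)[N:7]1[N:9]=[N:2][C@@H:4](S(C)(=O)=O)[C@@H:6]1C` has a ring of five atoms, made up of N7, N9, N2, C4 and C6, with the methoxycarbonyl group on N7, the methylsulfonyl group on C4 and the methyl group on C6. The double bond C6-C4 drops to a single bond, and N7-N9 drops to a single bond as well. In the product, N9 and N2 are joined by a double bond, and the formal charges of the azide are gone. What the drawing leaves open is how the path runs between these two structures.

The setting, unless another is named: electronic energy, B3LYP-D3(BJ)/def2-SVP, the gas phase, with a barrier measured from the complex of the two partners. Bond orders are Wiberg bond orders in the IAO basis and charges are IAO charges. The pairs of atoms to watch are N7 with C6 and N2 with C4. At 4% of the stretch of the path in which the bonds change, the electronic energy at B3LYP-D3(BJ)/def2-SVP in the gas phase is 15.8 kcal/mol above the complex of the two partners, with N7-C6 at 2.46 Å (bond order 0.07), N2-C4 at 2.71 Å (0.05).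

Where does the transition state lie? The transition state comes at 43% of the stretch of the path in which the bonds change. How high is the barrier? The calculation gives a 23.0 kcal/mol barrier at B3LYP-D3(BJ)/def2-SVP in the gas phase, in electronic energy, above the complex of the two partners. Beside it stands a 26.4 kcal/mol barrier at ωB97M-V/def2-TZVP//B3LYP-D3(BJ)/def2-SVP in the gas phase, in electronic energy, above the complex of the two partners. How far have the bond changes come at the transition state? Judged by how far the bond changes have come at the transition state, 32% on average (under 40% early, over 60% late), the transition state is early; the per cent of the stretch says where it lies on the way, which is another measure.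

Along the path the bonds change in one stage. The atoms to look at next are again N7, C6, N2 and C4. At 50% of the stretch of the path in which the bonds change, the electronic energy at B3LYP-D3(BJ)/def2-SVP in the gas phase is 22.5 kcal/mol above the complex of the two partners, with N7-C6 at 2.05 Å (bond order 0.40), N2-C4 at 2.15 Å (0.41).

The path goes on beyond the point at 50% of that stretch: the energy there is still 43.3 kcal/mol above the minimum at the product end of the path. The step has a -20.8 kcal/mol reaction energy at B3LYP-D3(BJ)/def2-SVP in the gas phase, in electronic energy, between the minima at the two ends of the path.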